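Two bonds have to change in `C[C@H]1C[C@@H]2OC([C@H]([C@@H]2[C@@H]1CO)C[N:1](CC)CC)=O.[CH3:8][Cl:3]>>OC[C@@H]1[C@@H](C)C[C@H]2[C@@H]1[C@@H](C(=O)O2)C[N+:1](CC)(CC)[CH3:8].[Cl-:3]`: N1-C8 forms and C8-Cl3 breaks. The step is an SN2 attack on an alkyl halide by a tertiary amine. Look at the drawing. N1 in the substrate carries two ethyl groups and a methylene group that joins it to a five-membered lactone ring, and the chloromethane brings C8 with its three hydrogens and Cl3. The lactone ring shares a bond with a five-membered carbon ring bearing a methyl group and a hydroxymethyl group. On the right, N1 holds four carbon groups and a formal positive charge, and Cl3 stands alone as chloride with a formal negative charge.

How high is the barrier to this step? And what does that phrase mean, given that one saddle point can be quoted as several numbers, each of them correct? Which kind of energy is meant, and from which zero is it counted?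

Some ground rules for what comes: the zero is the separated molecules, with gas-phase electronic energy, except where stated. Geometries and energies come from OrbMol v2 (a neural network potential). For the step as drawn, the computation returns a barrier that comes to 19.0 kcal/mol in electronic energy above the separate molecules. The path began from a single starting conformer.

Now for the kind of energy. The treatment of low modes after Grimme places each vibration's entropy between that of a harmonic oscillator and that of a free rotor, the softer vibrations sitting closer to the rotor, while zero-point energy and enthalpy stay harmonic. With that treatment in place, free energy (298 K, 1 atm, low modes after Grimme) in place of electronic energy raises the barrier counted from the separate molecules by 14.7 kcal/mol. The saddle point then carries a barrier that comes to 33.7 kcal/mol in free energy above the separate molecules.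

From where is the climb counted? The separate molecules give one zero, and the two partners lying as one pair give another. The calculation arrives at a barrier that comes to 26.2 kcal/mol in electronic energy above the complex of the two partners. The electronic barrier is 7.2 kcal/mol higher from the partners' complex than from the separate molecules. Last comes a barrier that comes to 28.5 kcal/mol in free energy above the two partners' complex. The potential approximates ωB97M-V with def2-TZVPD.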